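Start with the drawing, as you would at the board: `C/[C:6]([N:2]=[N+:8]=[N-:3])=[N:7]\c1ccc(-c2ccccc2Cl)cc1>>C[c:6]1[n:2][n:8][n:3][n:7]1-c1ccc(-c2ccccc2Cl)cc1`. What sits on the reacting atoms? C6 carries a methyl group and, through N2, the azide chain that runs on to N8 and N3. N7 is doubly bonded to C6 and carries an aryl ring. That ring holds a second ring at its para position, and the chlorine sits ortho on this distant ring. N3 is the free end of the chain. Which bond is new? N7-N3 forms. The product holds a five-membered ring with the methyl group on its only carbon.

As drawn, from left to right, this step is an azide-tetrazole ring closure.

What would you say from the drawing alone? The forecaster reasoned that the lone pair on N7 would attack N3. It reasoned that rotation about C6-N2 would cost little. The forecaster judged that bending the azide chain out of its linear shape would govern the climb. It thought that the azide would also give up part of its stabilisation on the way. The forecaster reasoned that the aryl group on N7 would raise the barrier a little, while the methyl group on C6 should help. For the far end of the path, the new nitrogen-nitrogen bond and the gain of the ring should outweigh what the azide gives up. The forecaster argued that the azide would itself be well stabilised, which should limit the energy released.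

So how high is the climb? The level is ωB97M-V/def2-TZVP//B3LYP-D3(BJ)/def2-SVP in the gas phase and the energies are given in electronic energy, unless something else is named; a barrier is counted from the minimum at the reactant end of the path. The calculation gives a barrier of 14.9 kcal/mol in electronic energy above the minimum at the reactant end of the path at ωB97M-V/def2-TZVP//B3LYP-D3(BJ)/def2-SVP in the gas phase. The blind forecast of 19.0 kcal/mol for the barrier in electronic energy above the minimum at the reactant end of the path at ωB97M-V/def2-TZVP//B3LYP-D3(BJ)/def2-SVP in the gas phase lies 4.1 kcal/mol over the calculated value.

Now, what happens when you change the method? The barrier in electronic energy above the minimum at the reactant end of the path in the gas phase, always with the saddle point and the minima on both sides as optimised at B3LYP-D3(BJ)/def2-SVP, comes to 14.1 kcal/mol at B3LYP-D3(BJ)/def2-SVP, 14.6 kcal/mol at B3LYP-D3(BJ)/def2-TZVP, 15.7 kcal/mol at ωB97X-D/def2-SVP, 16.3 kcal/mol at ωB97X-D/def2-TZVP and 14.9 kcal/mol at ωB97M-V/def2-TZVP. Take the shifts one at a time. In electronic energy in the gas phase, the change from B3LYP-D3(BJ)/def2-SVP to B3LYP-D3(BJ)/def2-TZVP//B3LYP-D3(BJ)/def2-SVP moves the barrier, counted from the minimum at the reactant end of the path, by 0.4 kcal/mol, which counts as about the same. Next, in electronic energy in the gas phase, the change from B3LYP-D3(BJ)/def2-SVP to ωB97X-D/def2-SVP//B3LYP-D3(BJ)/def2-SVP raises the barrier, counted from the minimum at the reactant end of the path, by 1.6 kcal/mol. Then, in electronic energy in the gas phase, the change from B3LYP-D3(BJ)/def2-SVP to ωB97X-D/def2-TZVP//B3LYP-D3(BJ)/def2-SVP raises the barrier, counted from the minimum at the reactant end of the path, by 2.1 kcal/mol.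

And if you surround the molecule with a continuum? Going from the gas phase to a conductor-like polarizable continuum model of acetonitrile at B3LYP-D3(BJ)/def2-SVP, in electronic energy, moves the barrier, counted from the minimum at the reactant end of the path, by 0.6 kcal/mol, which counts as about the same. Alongside that, going from the gas phase to the SMD (solvation model based on density) continuum model of acetonitrile at B3LYP-D3(BJ)/def2-SVP, in electronic energy, lowers the barrier, counted from the minimum at the reactant end of the path, by 1.2 kcal/mol. For the other solvent, going from the gas phase to a conductor-like polarizable continuum model of toluene at B3LYP-D3(BJ)/def2-SVP, in electronic energy, moves the barrier, counted from the minimum at the reactant end of the path, by 0.3 kcal/mol, which counts as about the same. Finally, going from the gas phase to the SMD (solvation model based on density) continuum model of toluene at B3LYP-D3(BJ)/def2-SVP, in electronic energy, moves the barrier, counted from the minimum at the reactant end of the path, by 0.9 kcal/mol, which counts as about the same.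

Where does the step lead? The step shows a reaction energy of -11.8 kcal/mol in electronic energy between the minima at the two ends of the path at B3LYP-D3(BJ)/def2-SVP in the gas phase. It closes with a reaction energy of -18.1 kcal/mol in electronic energy between the minima at the two ends of the path at ωB97M-V/def2-TZVP//B3LYP-D3(BJ)/def2-SVP in the gas phase. The blind forecast of -9.0 kcal/mol for the reaction energy in electronic energy between the minima at the two ends of the path at ωB97M-V/def2-TZVP//B3LYP-D3(BJ)/def2-SVP in the gas phase lies 9.1 kcal/mol over the calculated value.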